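`Br[C:1]#[N+:3][O-:8].CO/[CH:2]=[CH:9]/[N+](=O)[O-]>>CO[C@H:2]1[C:1](Br)=[N:3][O:8][C@@H:9]1[N+](=O)[O-]`

`Br[C:1]#[N+:3][O-:8].CC/[CH:2]=[CH:9]/[N+](=O)[O-]>>CC[C@@H:2]1[C:1](Br)=[N:3][O:8][C@H:9]1[N+](=O)[O-]`

The two reactions drawn here belong to one class: read from left to right, each is a 1,3-dipolar cycloaddition of a nitrile oxide to an alkene.

The single change between the two structures sits on C2: the methoxy member has a methoxy group there, joined through its oxygen, and the ethyl member has an ethyl group, joined through its methylene carbon. The nitrile oxide is the same molecule in both: C1 carries the bromine and is triply bonded to N3, and N3 carries O8, with a formal plus charge on N3 and a formal minus charge on O8. The alkene has its double bond between C2 and C9, and C9 carries a nitro group. In both reactions two bonds form, C1-C2 and O8-C9, and no bond breaks outright. C2-C9 drops to a single bond, and C1-N3 drops to a double bond. The varied group stands directly on C2, an atom that takes on a new bond. Each product is a five-membered ring of C1, N3, O8, C9 and C2, with no formal charge left on N3 or O8, and it keeps the bromine, the nitro group and the varied group on their carbons.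

Two barriers that lie 1.0 kcal/mol or less apart count as too close to call; the numbers compared are electronic energies at B3LYP-D3(BJ)/def2-SVP; for either member a barrier is the height above the separated molecules; the energies in both media rest on the geometries optimised in the gas phase.

For the methoxy member the barrier in the gas phase is 10.1 kcal/mol, for the ethyl member it is 5.5 kcal/mol; the gap is 4.6 kcal/mol, and the lower barrier is the ethyl member's.

In a conductor-like polarizable continuum model of acetonitrile the barrier is 12.4 kcal/mol for the methoxy member and 7.0 kcal/mol for the ethyl member; the gap is 5.4 kcal/mol, and the lower barrier is the ethyl member's.

The barriers move by +2.3 kcal/mol for the methoxy member and by +1.5 kcal/mol for the ethyl member between the gas phase and the conductor-like model of acetonitrile; with its sign, as the ethyl member's barrier less the methoxy member's, the gap reads -4.6 kcal/mol and then -5.4 kcal/mol: a move of 0.8 kcal/mol.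

With 781 pairs of 884 reactions of this class counted, the same change of medium moves a barrier by 1.6 kcal/mol in the median and a pair's gap by 0.3 kcal/mol, sizes without sign; eight of ten gaps move by 0.7 kcal/mol or less; the order that is called in the gas phase, in 445 pairs, stands in the conductor-like model of acetonitrile in 388, is turned round in 1 and is too close to call in 56; the count holds this pair too.

Turning to a further pair of the class, the gap in the conductor-like model of acetonitrile is usually found within 0.7 kcal/mol of the gap in the gas phase; the barriers themselves move at least twice as far: 1.6 kcal/mol in the median against 0.3 kcal/mol; the 0.7 kcal/mol comes from the spread of the gaps' moves and holds nothing of the error of the continuum model.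

The gap of this pair moves by 0.8 kcal/mol, which lies beyond the 0.7 kcal/mol of eight in ten; the pair's order holds: the ethyl member has the lower barrier in the gas phase and in the conductor-like model of acetonitrile.

How often such an estimate holds was counted on some computed cases of the class; for further cases it may hold less often.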